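Look at the two rings on the board, `C[C:7]1(C)[CH2:1][C:2](=O)N[O:3]1` and `C[CH:7]1[CH2:1][C:2](=O)N[O:3]1`. Each is a five-membered ring, and in each C7 is bonded to O3 and to the methylene carbon C1. What sits on C7? In the methyl member you find two methyl groups; in the hydrogen member you find one methyl group and one hydrogen. That single group is the whole change, and it stands directly on a reacting atom.

What has to happen to the ring? Read it off `C[C:7]1(C)[O:3]N[C:2](=O)[CH2:1]1>>C[C:7](C)=[CH2:1].O=[C:2]1N[O:3]1`. C2-O3 forms and closes a three-membered ring with the nitrogen. C1-C2 breaks, C7-O3 breaks, and C7-C1 rises to a double bond. So the atom carrying the change loses its oxygen and ends up in the alkene.

What should the extra methyl do? The forecaster reasoned that oxygen would keep the electrons as C7-O3 stretched. It reasoned that C7 would then take on partial positive and radical character. The forecaster expected two methyl groups on C7 to stabilise such a carbon better than one methyl and a hydrogen. It expected the same methyls to stabilise the product alkene, with part of that benefit felt already at the transition state. The forecaster concluded that the methyl member would have the lower barrier, and it guessed a definite gap between the two.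

Unless something else is named, an energy here is an electronic energy at ωB97M-V/def2-TZVP on geometries from B3LYP-D3(BJ)/def2-SVP in the gas phase, and a barrier is counted from the minimum at the reactant end of the path. The blind forecast that the methyl member would have the lower barrier holds: the barrier in electronic energy above the minimum at the reactant end of the path at ωB97M-V/def2-TZVP//B3LYP-D3(BJ)/def2-SVP in the gas phase for the methyl member, 79.6 kcal/mol, is lower than that for the hydrogen member, 83.9 kcal/mol. On the size of the gap, the blind forecast of 4.0 kcal/mol for the gap by which the methyl member would lie below the other, both barriers taken in electronic energy above the minimum at the reactant end of the path at ωB97M-V/def2-TZVP//B3LYP-D3(BJ)/def2-SVP in the gas phase, came out 0.3 kcal/mol too small, which counts as a hit. In the calculation, the barrier in electronic energy above the minimum at the reactant end of the path at ωB97M-V/def2-TZVP//B3LYP-D3(BJ)/def2-SVP in the gas phase of the methyl member lies 4.3 kcal/mol below that of the hydrogen member.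

Now you step inside the two transition states. By bond order is meant the Wiberg bond order in the IAO basis, by charge the IAO charge, at B3LYP-D3(BJ)/def2-SVP. Where do you look? You begin at the atom that carries the change. The charge on C7 at the transition state of the methyl member, 0.25 e, is more positive than that at the transition state of the hydrogen member, 0.10 e.

The bond on that atom is C7-O3. C7-O3 is further along than C1-C2 at the transition state of the methyl member, and at the transition state of the hydrogen member, C1-C2 is less advanced than C7-O3. Then take C2-O3, the new bond. At the transition state of the methyl member, C1-C2 is less advanced than C2-O3, and at the transition state of the hydrogen member, C1-C2 is less advanced than C2-O3. How do the two members compare across the remaining atoms and bonds? The two members are about the same in the share of its change in bond order that C2-O3 has made, the share of its change in bond order that C1-C2 has made, the share of its change in bond order that C7-O3 has made, the charge on C2, the charge on C1 and the charge on O3, all at the transition state.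

Where on the path do these saddle points stand? The transition state is late in both members. And where does the step end? The reaction energy in electronic energy between the minima at the two ends of the path at ωB97M-V/def2-TZVP//B3LYP-D3(BJ)/def2-SVP in the gas phase for the hydrogen member, 46.5 kcal/mol, and that for the methyl member, 47.0 kcal/mol, are about the same.

Finally, what do the geometry calculations say by themselves? The methyl member comes to a barrier for the methyl member of 78.1 kcal/mol in electronic energy above the minimum at the reactant end of the path at B3LYP-D3(BJ)/def2-SVP in the gas phase. The hydrogen member comes to a barrier for the hydrogen member of 82.7 kcal/mol in electronic energy above the minimum at the reactant end of the path at B3LYP-D3(BJ)/def2-SVP in the gas phase.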